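The forecaster could see the structures, the bonds that change, the level and the medium, and it could see no number of the calculation. What lay in front of it was this reaction: `CC[C:9]#[N+:8][CH2-:5].CC(=O)[C:2](C)=[CH2:4]>>CC[C:9]1=[N:8][CH2:5][C@:2](C)(C(C)=O)[CH2:4]1`. As drawn, from left to right, this step is a 1,3-dipolar cycloaddition of a nitrile ylide to an alkene. Partner A is `[CH2-:5][N+:8]#[C:9]CC`, which bears C5, N8 and C9, and partner B is `[CH2:4]=[C:2](C)C(C)=O`, which bears C2 and C4.

What can anyone take from the drawing alone? Two bonds form, C9-C4 and C5-C2, the double bond C4-C2 drops to a single bond, and the triple bond C9-N8 drops to a double bond. C4 is the methylene end of partner B. C2 carries a methyl group and an acetyl group, and in the product it is bonded to four carbons. C5 is the methylene end of partner A, and C9 carries the ethyl group. The product holds a five-membered ring with a carbon-nitrogen double bond.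

The forecaster reasoned that the unsubstituted end C4 was the most electrophilic carbon of the alkene. It thought that C9 would reach readily for that position with a lone-pair-like orbital. C9-C4 should therefore be relatively short at the transition state. The forecaster judged the approach of C5 to the internal carbon C2 electronically less favourable, and it expected C5-C2 to stay long. Because both forming bonds would remain long and the pi systems would be only partly rehybridised, the transition state should sit early. The forecaster reasoned that both partners were reactive and that the electronic barrier would be small. It expected a free-energy cost from bringing two molecules together, and it reasoned that forming the quaternary centre and the less favourable pairing would add to that cost.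

Each of these expectations needs a number. The saddle point itself has to be pinned down before anything else. The calculation places a transition state with the acetyl carbonyl group s-cis to the double bond C4-C2, and with a single imaginary frequency of 180i cm-1. What does that mode move? Of the stretching of the two forming bonds in the imaginary mode, C9-C4 makes up 60%.

How long are the two forming bonds at that point? Take C9-C4: the optimised structure has a C9-C4 distance of 2.33 Å at the transition state. The forecast of 2.20 Å for C9-C4 proved 0.13 Å too short, which counts as a hit. The other bond, at the carbon with the methyl and acetyl groups, stands at a C5-C2 distance of 2.86 Å, and the forecast of 2.50 Å for C5-C2 proved 0.36 Å too short. What distances are these bonds heading for? The product carries a C9-C4 distance of 1.51 Å at the product end of the path and a C5-C2 distance of 1.58 Å.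

A distance alone says little about bonding, so how much bonding is present at the saddle point? Bond orders are Wiberg bond orders in the IAO basis and charges are IAO charges, at B3LYP-D3(BJ)/def2-SVP. The saddle point shows a C9-C4 bond order of 0.25 at the transition state and a C5-C2 bond order of 0.11. Two bonds of the starting partners also enter the account, with a C4-C2 bond order of 1.62 and a C5-N8 bond order of 1.51. Counted against the ends of the path, C9-C4 has made 21% of its change in bond order, and C5-C2 has made 10% of its change in bond order. The two forming bonds have made 16% of their change in bond order on average, with a synchronicity of 0.65 at the transition state. The blind forecast that the transition state would be early holds: the saddle point is early.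

What does it cost to reach that geometry? Energies need a convention here: unless something else is named, barriers are counted from the separated molecules and given in free energy (harmonic, 1 atm), in the gas phase, at M06-2X/def2-TZVP//B3LYP-D3(BJ)/def2-SVP. The electronic distortion energy of partner A at B3LYP-D3(BJ)/def2-SVP in the gas phase, 5.2 kcal/mol, and that of partner B, 4.5 kcal/mol, are about the same. Against that cost stands an electronic interaction energy of -12.1 kcal/mol between the two distorted partners at the transition state at B3LYP-D3(BJ)/def2-SVP in the gas phase.

Which frontier orbitals face each other across the forming bonds? Partner A has the HOMO of partner A at -5.3 eV at B3LYP-D3(BJ)/def2-SVP, and partner B has the LUMO of partner B at -1.5 eV at B3LYP-D3(BJ)/def2-SVP. The gap from the HOMO of partner B to the LUMO of partner A at B3LYP-D3(BJ)/def2-SVP, 6.7 eV, is larger than the gap from the HOMO of partner A to the LUMO of partner B at B3LYP-D3(BJ)/def2-SVP, 3.8 eV.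

What separates the two ends of the step? Between them stands a reaction energy of -52.6 kcal/mol between the separate, relaxed molecules of the two sides, in free energy (harmonic, 1 atm) at M06-2X/def2-TZVP//B3LYP-D3(BJ)/def2-SVP in the gas phase.

The last thing to ask is how high the barrier stands, and one figure is a thin basis for an answer. Level after level on the same structures (the saddle point and the minima on both sides, from B3LYP-D3(BJ)/def2-SVP), the barrier in free energy (harmonic, 1 atm) above the separated molecules in the gas phase reads 10.5 kcal/mol at B3LYP-D3(BJ)/def2-SVP, 9.7 kcal/mol at B3LYP-D3(BJ)/6-31G(d), 13.3 kcal/mol at M06-2X/6-311+G(d,p), 9.7 kcal/mol at PBE0-D3(BJ)/def2-SVP and 14.4 kcal/mol at M06-2X/def2-TZVP. The blind forecast of 19.0 kcal/mol for the barrier in free energy (harmonic, 1 atm) above the separated molecules at M06-2X/def2-TZVP//B3LYP-D3(BJ)/def2-SVP in the gas phase proved 4.6 kcal/mol too high.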